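What do the drawn structures say before any energy is asked for? In `[H]/[N:9]=[C:6](O)/[N:7]=[CH:5]/N` the carbon C6 bears a hydroxyl group and is joined to two nitrogens: N9, drawn with a double bond to C6 and carrying one hydrogen, and N7, drawn with a single bond to C6. N7 is in turn doubly bonded to C5, a carbon that carries one hydrogen and an amino group. The chain therefore runs N9, C6, N7, C5, and its two ends are not bonded to each other.

In the product `N[CH:5]1[NH:9][C:6](O)=[N:7]1` they are. C5-N9 forms, and the molecule as drawn is then a ring of four atoms. C5-N7 drops to a single bond. C6-N7 rises to a double bond. C6-N9 drops to a single bond. The hydroxyl group stays on C6, the amino group on C5, the hydrogen on N9. At the saddle point the reacting atoms form a ring of four atoms.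

A sceptic needs to know what any quoted height refers to. The convention is this: barriers are counted from the minimum at the reactant end of the path; unless something else is named they are given in electronic energy, in the gas phase, at B3LYP-D3(BJ)/def2-SVP. That is also the level at which the saddle point and the minima on both sides were optimised; every other level is a single point on those structures.

How high is the barrier at the geometry's own level, and what do the other levels give for the same step? Here with the saddle point and the minima on both sides kept as optimised at B3LYP-D3(BJ)/def2-SVP, the barrier in electronic energy above the minimum at the reactant end of the path in the gas phase comes to 33.8 kcal/mol at B3LYP-D3(BJ)/def2-SVP, 33.7 kcal/mol at B3LYP/def2-SVP, 32.5 kcal/mol at M06-2X/def2-TZVP and 31.3 kcal/mol at ωB97M-V/def2-TZVP.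

How does the energy of the ring compare with that of the open chain? The geometry's own level yields a reaction energy in electronic energy between the minima at the two ends of the path at B3LYP-D3(BJ)/def2-SVP in the gas phase that comes to 28.3 kcal/mol. Next stands a reaction energy in electronic energy between the minima at the two ends of the path at B3LYP/def2-SVP//B3LYP-D3(BJ)/def2-SVP in the gas phase that comes to 28.3 kcal/mol. Then comes a reaction energy in electronic energy between the minima at the two ends of the path at M06-2X/def2-TZVP//B3LYP-D3(BJ)/def2-SVP in the gas phase that comes to 24.4 kcal/mol. The remaining single point has a reaction energy in electronic energy between the minima at the two ends of the path at ωB97M-V/def2-TZVP//B3LYP-D3(BJ)/def2-SVP in the gas phase that comes to 23.8 kcal/mol.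

What does the dispersion term do to the height? At B3LYP-D3(BJ)/def2-SVP, in electronic energy, the D3(BJ) dispersion term moves the barrier, counted from the minimum at the reactant end of the path, by 0.1 kcal/mol, which counts as about the same. And what does each change of level amount to, set against the geometry's own? In electronic energy in the gas phase, the change from B3LYP-D3(BJ)/def2-SVP to M06-2X/def2-TZVP//B3LYP-D3(BJ)/def2-SVP lowers the barrier, counted from the minimum at the reactant end of the path, by 1.3 kcal/mol. In electronic energy in the gas phase, the change from B3LYP-D3(BJ)/def2-SVP to ωB97M-V/def2-TZVP//B3LYP-D3(BJ)/def2-SVP lowers the barrier, counted from the minimum at the reactant end of the path, by 2.5 kcal/mol.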